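`C1CC([C:3]#[N+:4][S-:2])C1.FC(F)(F)[C:5]#[CH:6]>>FC(F)(F)[c:5]1[c:3](C2CCC2)[n:4][s:2][cH:6]1`

`Fc1ccccc1[C:3]#[N+:4][S-:2].FC(F)(F)[C:5]#[CH:6]>>Fc1ccccc1-[c:3]1[n:4][s:2][cH:6][c:5]1C(F)(F)F`

As drawn, from left to right, either reaction is a 1,3-dipolar cycloaddition of a nitrile sulfide to an alkyne.

One thing differs between the cyclobutyl member and the 2-fluorophenyl member: the group on C3. In the cyclobutyl member, C3 carries a saturated four-membered carbon ring, joined through one of its ring carbons. In the 2-fluorophenyl member, C3 carries a benzene ring with a fluorine on the ring carbon next to the point of attachment. In each member the group is bonded directly to a reacting atom, one that gains a bond.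

The rest of the drawing is common to the two members. One molecule is a nitrile sulfide, a chain of C3, N4 and S2, with a triple bond C3-N4, a positive charge on N4 and a negative charge on S2. The other is an alkyne with a triple bond C5-C6; C5 bears the trifluoromethyl group and C6 a hydrogen. Two bonds form: C3-C5 joins the carbon end of the nitrile sulfide to the alkyne carbon bearing the trifluoromethyl group, and S2-C6 joins the sulfur to the alkyne carbon bearing the hydrogen. No bond breaks. C3-N4 and C5-C6 stay in place as bonds of the new ring. The products are isothiazoles, five-membered rings of C3, N4, S2, C6 and C5, drawn with no formal charges. Each has the trifluoromethyl group on C5, a hydrogen on C6, and the member's own group on C3.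

The geometries come from B3LYP-D3(BJ)/def2-SVP for both levels; either member's barrier starts from the separated molecules; the barriers are given in electronic energy, in the gas phase; gaps of 1.0 kcal/mol or less are left uncalled.

The cyclobutyl member comes to a barrier of 6.7 kcal/mol at M06-2X/def2-TZVP, the 2-fluorophenyl member to one of 8.5 kcal/mol; between the two lies a gap of 1.8 kcal/mol, the cyclobutyl member being the lower.

At ωB97M-V/def2-TZVP, the cyclobutyl member has a barrier of 5.2 kcal/mol and the 2-fluorophenyl member one of 6.3 kcal/mol; between the two lies a gap of 1.1 kcal/mol, the cyclobutyl member being the lower.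

The cyclobutyl member's barrier moves by -1.5 kcal/mol from M06-2X/def2-TZVP to ωB97M-V/def2-TZVP, the 2-fluorophenyl member's by -2.2 kcal/mol: the gap (the 2-fluorophenyl member's barrier less the cyclobutyl member's) goes from +1.8 kcal/mol to +1.1 kcal/mol and so moves by 0.7 kcal/mol.

For the 363 pairs counted in this class, which 281 reactions make up, by size, the median move is 1.9 kcal/mol for a barrier and 0.1 kcal/mol for a gap, and eight gaps of ten move by 0.4 kcal/mol or less; of the 131 pairs whose gap is called at M06-2X/def2-TZVP, the order at ωB97M-V/def2-TZVP is the same in 108, the reverse in none and too close to call in 23; this pair is one of those counted.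

Should a further pair of this class come up, the estimate of the gap at ωB97M-V/def2-TZVP is the gap at M06-2X/def2-TZVP, to within 0.4 kcal/mol in eight cases of ten; a barrier by itself moves by 1.9 kcal/mol in the median, at least twice as far as a gap (0.1 kcal/mol); these numbers leave aside how near either level comes to the truth.

This pair's gap moves by 0.7 kcal/mol, beyond the allowance of 0.4 kcal/mol; the pair's order holds: the cyclobutyl member has the lower barrier at M06-2X/def2-TZVP and at ωB97M-V/def2-TZVP.

How often such an estimate holds was counted on some computed cases of the class; for further cases it may hold less often.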